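In `N#CC[N:7]=[N+:1]=[N-:3].COC(=O)C[C:8]#[CH:6]>>COC(=O)C[c:8]1[n:7](CC#N)[n:1][n:3][cH:6]1` and in `O=[N+]([O-])c1ccc([N:7]=[N+:1]=[N-:3])cc1.COC(=O)C[C:8]#[CH:6]>>COC(=O)C[c:8]1[n:7](-c2ccc([N+](=O)[O-])cc2)[n:1][n:3][cH:6]1`, the alkyne is the same: C6 carries a hydrogen and C8 carries a methylene joined to the methyl ester. The azides differ in the group on N7. One member has a cyanomethyl group, attached through a saturated carbon, and the other has a 4-nitrophenyl group, attached through a ring carbon. N7-C8 forms and N3-C6 forms. Each product holds a five-membered ring. The one change therefore stands directly on a reacting atom.

What should that one group do to the barrier? The forecaster reasoned that both groups would pull electron density from the azide. It expected the cyanomethyl group to act only through one saturated carbon, leaving an azide much like a simple alkyl azide. It reasoned that the 4-nitrophenyl ring would lower the azide's empty orbital through conjugation with N7 and would spread charge along the nitrogen chain. The forecaster judged that the alkyne would donate into that orbital, so the aryl azide should reach the transition state more easily. The forecaster concluded that the 4-nitrophenyl member would have the lower barrier, and it guessed the size of the gap.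

Unless something else is named, barriers are counted from the separated molecules and given in electronic energy, in the gas phase, at ωB97M-V/def2-TZVP//B3LYP-D3(BJ)/def2-SVP. On the two barriers, the blind forecast that the 4-nitrophenyl member would have the lower barrier does not hold: the barrier in electronic energy above the separated molecules at ωB97M-V/def2-TZVP//B3LYP-D3(BJ)/def2-SVP in the gas phase for the 4-nitrophenyl member, 17.0 kcal/mol, is higher than that for the cyanomethyl member, 15.7 kcal/mol. The blind forecast of 1.5 kcal/mol for the gap by which the 4-nitrophenyl member would lie below the other, both barriers taken in electronic energy above the separated molecules at ωB97M-V/def2-TZVP//B3LYP-D3(BJ)/def2-SVP in the gas phase, came out 2.8 kcal/mol too large. In the calculation, the barrier in electronic energy above the separated molecules at ωB97M-V/def2-TZVP//B3LYP-D3(BJ)/def2-SVP in the gas phase of the 4-nitrophenyl member lies 1.3 kcal/mol above that of the cyanomethyl member.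

What do the two transition states look like? The bond orders are of Wiberg's kind, in the IAO basis, at B3LYP-D3(BJ)/def2-SVP. The varied group stands on N7. The bond to ask about is N7-C8, with N3-C6 at the other end of the azide. The optimised structures show 2.25 Å for N7-C8 and 2.12 Å for N3-C6 at the transition state of the cyanomethyl member, beside 2.28 Å for N7-C8 and 2.08 Å for N3-C6 at the transition state of the 4-nitrophenyl member. The two members are about the same in the N7-C8 distance and the mean share of their change in bond order that the two forming bonds have made, all at the transition state. For the terminal nitrogen, N3-C6 at the transition state of the cyanomethyl member, 2.12 Å, is longer than that bond at the transition state of the 4-nitrophenyl member, 2.08 Å.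

How evenly do the two forming bonds change? The cyanomethyl member shows a synchronicity of 0.91 at the transition state of the cyanomethyl member, and the 4-nitrophenyl member shows a synchronicity of 0.86 at the transition state of the 4-nitrophenyl member. As for the place on the path, the transition state is early in both members.

Where does each step end? The reaction energy in electronic energy between the separate, relaxed molecules of the two sides at ωB97M-V/def2-TZVP//B3LYP-D3(BJ)/def2-SVP in the gas phase for the 4-nitrophenyl member, -71.9 kcal/mol, is higher than that for the cyanomethyl member, -78.2 kcal/mol.

One further pair of barriers remains. The barrier in electronic energy above the separated molecules at B3LYP-D3(BJ)/def2-SVP in the gas phase for the cyanomethyl member, 8.7 kcal/mol, is lower than that for the 4-nitrophenyl member, 9.8 kcal/mol.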